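The question is which bonds change in the step `C1CC1[NH2+:8][BH3-:5].C1CC([N:2]=[CH2:4])C1>>C1CC1[NH:8][BH2:5].C1CC([NH:2][CH3:4])C1` and how high its barrier stands. In the amine borane, N8 bears a cyclopropyl ring, H8 and one further hydrogen, carries a formal positive charge, and is bonded to B5, which bears H5 and two further hydrogens and carries a formal negative charge. In the imine, N2 bears a cyclobutyl ring and is doubly bonded to C4, a methylene end with two hydrogens of its own. The step drawn here, read from left to right, is a transfer of two hydrogens from an amine borane to an imine. H8 passes from N8 to N2: H8-N8 breaks and H8-N2 forms. H5 passes from B5 to C4: B5-H5 breaks and H5-C4 forms. C4-N2 drops to a single bond. The products are the secondary amine `[CH3:4][NH:2]C1CCC1`, with a new methyl group on N2, and `[BH2:5][NH:8]C1CC1`, with one hydrogen on N8 and two on B5, both atoms neutral. Electronic energies in the gas phase, barriers from the separated molecules; both levels on geometries from B3LYP-D3(BJ)/def2-SVP. 4.5 kcal/mol at B3LYP-D3(BJ)/def2-SVP, 12.5 kcal/mol at ωB97M-V/def2-TZVP: this step's barrier moves by +8.0 kcal/mol between the two. The median move among 122 steps of its class computed alike is +7.8 kcal/mol; eight of ten of those steps lie between +6.9 kcal/mol and +8.8 kcal/mol: this step lies inside that span. What carries over to a next step computed alike is the barrier at B3LYP-D3(BJ)/def2-SVP plus the class's median, with an allowance of 1.0 kcal/mol, as an estimate of the barrier at ωB97M-V/def2-TZVP: of the steps counted, eight of ten or more bear that out. Left as they are, this step's two barriers are 8.0 kcal/mol apart; after the median is added the sum, 12.3 kcal/mol, stands 0.2 kcal/mol away, within the allowance. This step is itself among the 122 steps counted.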